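The structures of the step, `C/[N+:1]([O-:3])=[CH:6]/c1ccccc1Cl.FC(F)(F)[C:5]#[CH:2]>>C[N:1]1[O:3][C:5](C(F)(F)F)=[CH:2][C@H:6]1c1ccccc1Cl`, carry a methyl group on N1, an ortho-chlorophenyl group on C6 and a trifluoromethyl group on C5. The step drawn here, read from left to right, is a 1,3-dipolar cycloaddition of a nitrone to an alkyne. The nitrone on the left has a positive formal charge on N1 and a negative one on O3, with N1 bonded to O3 by a single bond and to C6 by a double bond. C6 also holds one hydrogen, and the chlorine of its aryl ring stands on the ring carbon next to the point of attachment. The alkyne partner is terminal: C2 holds one hydrogen and is triple-bonded to C5. The product is one molecule with no formal charges, built around a five-membered ring that runs N1, O3, C5, C2, C6 and back to N1. Two bonds are new on the product side: C6-C2 forms between the nitrone carbon and the hydrogen-bearing alkyne carbon, and O3-C5 forms between the nitrone oxygen and the alkyne carbon that carries the trifluoromethyl group. Of the bonds on the left, none is lost outright: C6-N1 drops to a single bond, and the triple bond C2-C5 appears as a double bond in the product. N1 carries three single bonds in the product, to the methyl carbon, O3 and C6. C6 is a stereocentre there, bonded to N1, C2, the aryl ring and its hydrogen, and is drawn with one defined configuration. The energies are electronic, in the gas phase; each reaction energy is taken between the separate, relaxed molecules of the two sides; one set of geometries, optimised at B3LYP-D3(BJ)/def2-SVP, serves both levels. From M06-2X/def2-TZVP to ωB97M-V/def2-TZVP this step's reaction energy goes from -49.4 kcal/mol to -52.4 kcal/mol, a shift of -3.0 kcal/mol. Among the 416 steps counted for this class, the shift has a median of -2.8 kcal/mol, eight of ten from -3.7 kcal/mol to -1.9 kcal/mol; this step, one of those counted, lies inside that span. Given a further step of the class, the estimate of the reaction energy at ωB97M-V/def2-TZVP is the value at M06-2X/def2-TZVP less 2.8 kcal/mol, give or take 0.9 kcal/mol, that span's farthest reach from its median; it is the shift's spread that the margin measures: how near either level comes to the true value is another matter. Worked on this step, -49.4 kcal/mol less 2.8 kcal/mol makes -52.2 kcal/mol, where ωB97M-V/def2-TZVP gives -52.4 kcal/mol; the difference, 0.2 kcal/mol, is inside the margin.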